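We start with the step on the board: `COC[CH2:6][OH:7].Fc1cc(F)cc([N:2]=[CH2:3])c1>>COC[CH:6]=[O:7].Fc1cc(F)cc([NH:2][CH3:3])c1`. On the left, C6 carries H6 and a methoxymethyl group, and its neighbour O7 bears H7. Also on the left, N2 sits on a benzene ring with two fluorine atoms, and a methylene end, C3, is joined to N2 by a double bond.

As drawn, from left to right, this step is an uncatalysed transfer of two hydrogens from an alcohol to an imine.

We read the changes off the drawing: H6-C6 and O7-H7 break, while H6-C3 and H7-N2 form. C6-O7 rises to a double bond, and C3-N2 drops to a single bond.

What would a forecaster say from the structures alone? The methoxymethyl group should mildly disfavour positive character at C6. C3 should be electrophilic, and the fluorinated ring should make the imine a better hydride acceptor but a weaker proton acceptor. The forecaster expected these effects to roughly cancel. The forecaster reasoned that the polar cyclic transition state of an uncatalysed double transfer would decide the barrier. Turning the alcohol into the aldehyde should cost energy. The forecaster thought that saturating the methylene imine would release somewhat more, and it expected the step to run downhill.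

Now we need an energy. The setting, unless another is named: electronic energy, ωB97M-V/def2-TZVP//B3LYP-D3(BJ)/def2-SVP, the gas phase, with a barrier measured from the separated molecules. The calculation finds a barrier of 28.5 kcal/mol in electronic energy above the separated molecules at ωB97M-V/def2-TZVP//B3LYP-D3(BJ)/def2-SVP in the gas phase. The blind forecast of 33.0 kcal/mol for the barrier in electronic energy above the separated molecules at ωB97M-V/def2-TZVP//B3LYP-D3(BJ)/def2-SVP in the gas phase turned out 4.5 kcal/mol too high.

Let us walk along the kinds of energy from that bare electronic value. Next on the ladder comes a barrier of 26.0 kcal/mol in electronic energy with zero-point energy above the separated molecules at ωB97M-V/def2-TZVP//B3LYP-D3(BJ)/def2-SVP in the gas phase. The enthalpy of activation is the heat content of the saddle point minus that of the separated molecules, with zero-point and thermal motion included. Here we write a barrier of 25.5 kcal/mol in enthalpy above the separated molecules at ωB97M-V/def2-TZVP//B3LYP-D3(BJ)/def2-SVP in the gas phase. The free energy enters with a barrier of 38.1 kcal/mol in free energy (harmonic, 1 atm) above the separated molecules at ωB97M-V/def2-TZVP//B3LYP-D3(BJ)/def2-SVP in the gas phase. The treatment of the low modes brings a barrier of 39.5 kcal/mol in free energy (low modes after Grimme, 1 atm) above the separated molecules at ωB97M-V/def2-TZVP//B3LYP-D3(BJ)/def2-SVP in the gas phase. The other standard state brings a barrier of 36.2 kcal/mol in free energy (harmonic, 1 M) above the separated molecules at ωB97M-V/def2-TZVP//B3LYP-D3(BJ)/def2-SVP in the gas phase. With both changes in place, we have a barrier of 37.6 kcal/mol in free energy (low modes after Grimme, 1 M) above the separated molecules at ωB97M-V/def2-TZVP//B3LYP-D3(BJ)/def2-SVP in the gas phase.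

Now we keep the geometries and change the method. The barrier in electronic energy above the separated molecules in the gas phase, always with the saddle point and the minima on both sides as optimised at B3LYP-D3(BJ)/def2-SVP, comes to 17.3 kcal/mol at B3LYP-D3(BJ)/def2-SVP, 23.2 kcal/mol at B3LYP-D3(BJ)/def2-TZVP, 28.6 kcal/mol at M06-2X/def2-TZVP, 26.3 kcal/mol at ωB97X-D/def2-TZVP and 28.5 kcal/mol at ωB97M-V/def2-TZVP. Counting from the geometry's own level, in electronic energy in the gas phase, the change from B3LYP-D3(BJ)/def2-SVP to B3LYP-D3(BJ)/def2-TZVP//B3LYP-D3(BJ)/def2-SVP raises the barrier, counted from the separated molecules, by 5.9 kcal/mol. Likewise, in electronic energy in the gas phase, the change from B3LYP-D3(BJ)/def2-SVP to M06-2X/def2-TZVP//B3LYP-D3(BJ)/def2-SVP raises the barrier, counted from the separated molecules, by 11.3 kcal/mol. On the same footing, in electronic energy in the gas phase, the change from B3LYP-D3(BJ)/def2-SVP to ωB97X-D/def2-TZVP//B3LYP-D3(BJ)/def2-SVP raises the barrier, counted from the separated molecules, by 9.0 kcal/mol.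

Last come the continuum solvent models. Going from the gas phase to a conductor-like polarizable continuum model of acetonitrile at B3LYP-D3(BJ)/def2-SVP, in electronic energy, raises the barrier, counted from the separated molecules, by 1.1 kcal/mol. Then, going from the gas phase to the SMD (solvation model based on density) continuum model of acetonitrile at B3LYP-D3(BJ)/def2-SVP, in electronic energy, moves the barrier, counted from the separated molecules, by 0.5 kcal/mol: the two values count as about the same. Next, going from the gas phase to a conductor-like polarizable continuum model of toluene at B3LYP-D3(BJ)/def2-SVP, in electronic energy, moves the barrier, counted from the separated molecules, by 0.7 kcal/mol: the two values count as about the same. Finally, going from the gas phase to the SMD (solvation model based on density) continuum model of toluene at B3LYP-D3(BJ)/def2-SVP, in electronic energy, moves the barrier, counted from the separated molecules, by 0.3 kcal/mol: the two values count as about the same.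

Where does the step lead? The path closes with a reaction energy of -12.8 kcal/mol in electronic energy between the minima at the two ends of the path at ωB97M-V/def2-TZVP//B3LYP-D3(BJ)/def2-SVP in the gas phase. The geometry's own level has a reaction energy of -12.9 kcal/mol in electronic energy between the minima at the two ends of the path at B3LYP-D3(BJ)/def2-SVP in the gas phase. The step also shows a reaction energy of -8.6 kcal/mol in electronic energy between the separate, relaxed molecules of the two sides at ωB97M-V/def2-TZVP//B3LYP-D3(BJ)/def2-SVP in the gas phase. The blind forecast of -6.0 kcal/mol for the reaction energy in electronic energy between the separate, relaxed molecules of the two sides at ωB97M-V/def2-TZVP//B3LYP-D3(BJ)/def2-SVP in the gas phase turned out 2.6 kcal/mol too high.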